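Before trusting any account of this fragmentation, it helps to write down what is actually in hand. At the reactant end stands `C[O:8][CH:3](N)[C:4](C)(C)[C:7]#N`, with every bond as drawn. C3 carries the methoxy oxygen O8, an amino group and a hydrogen. Its neighbour C4 carries two methyl groups and the cyano carbon C7. The products are `C[C:4](C)=[CH:3]N` and `C[O:8][C:7]#N`. Reading one side against the other gives the list of changes: C3-O8 breaks, C4-C7 breaks, O8-C7 forms, and C4-C3 rises to a double bond. The four reacting atoms C3, C4, C7 and O8 make up a ring of four atoms at the transition state.

That much is bookkeeping. What remains open? Where along the path does the transition state lie? Do the bonds change as one, or in some sequence? How high is the barrier?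

Each of these needs a yardstick, and the yardstick has to be declared. On bonding, the bond orders are of Wiberg's kind, in the IAO basis and the charges are IAO charges. On energy, what follows is electronic energy at B3LYP-D3(BJ)/def2-SVP in the gas phase wherever nothing else is named, with each barrier counted from the minimum at the reactant end of the path.

The place to look at the beginning is the gap between O8 and C7, set against the two bonds that are to be given up. In the computed path, 2% into the stretch of the path in which the bonds change, the electronic energy at B3LYP-D3(BJ)/def2-SVP in the gas phase stands at 23.9 kcal/mol above the minimum at the reactant end of the path; O8-C7 is 2.20 Å long (bond order 0.07), C4-C7 is 1.47 Å long (1.00), C3-O8 is 1.52 Å long (0.83).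

Next, the position of the top. According to the calculation, the transition state comes at 47% of the stretch of the path in which the bonds change. What does the four-membered ring look like at that place? There, 47% into the stretch of the path in which the bonds change, the electronic energy at B3LYP-D3(BJ)/def2-SVP in the gas phase stands at 56.6 kcal/mol above the minimum at the reactant end of the path; O8-C7 is 1.57 Å long (bond order 0.64), C4-C7 is 1.57 Å long (0.82), C3-O8 is 2.10 Å long (0.27).

The height can now be named. The climb amounts to a barrier of 56.6 kcal/mol in electronic energy above the minimum at the reactant end of the path at B3LYP-D3(BJ)/def2-SVP in the gas phase. One functional is one opinion. A second calculation returns a barrier of 62.8 kcal/mol in electronic energy above the minimum at the reactant end of the path at ωB97M-V/def2-TZVP//B3LYP-D3(BJ)/def2-SVP in the gas phase.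

Now the question of sequence, which needs a marker for each bond in turn. For the oxygen's old bond, C3-O8 is half changed at 33% of the stretch of the path in which the bonds change. For the bond to the cyano carbon that is being given up, C4-C7 is half changed at 73% of that stretch. As for the sequence itself, along the path C3-O8 changes before C4-C7. The new bond of the oxygen is judged against the same partner, and along the path O8-C7 changes before C4-C7.

What is left to check is the far end, where the cyano carbon has to be looked for at O8 and away from C4. At that end, 99% into the stretch of the path in which the bonds change, the electronic energy at B3LYP-D3(BJ)/def2-SVP in the gas phase stands at 40.5 kcal/mol above the minimum at the reactant end of the path; O8-C7 is 1.30 Å long (bond order 1.12), C4-C7 is 2.37 Å long (0.10), C3-O8 is 2.59 Å long (0.01).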